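`C[C@@:8]1([C:9](=O)c2ccco2)[CH:2]=[CH:5][CH:3]=[CH:1]1`

C9-C2 forms and C9-C8 breaks, and you read both changes off the reaction as drawn: `C[C@@:8]1([C:9](=O)c2ccco2)[CH:2]=[CH:5][CH:3]=[CH:1]1>>C[C:8]1=[CH:1][CH:3]=[CH:5][C@H:2]1[C:9](=O)c1ccco1`. The step drawn here, read from left to right, is a [1,5]-sigmatropic shift of an acyl group around a cyclopentadiene ring.

What is the reactant? Its ring has five carbons, C8, C2, C5, C3 and C1, in that order around the ring. C8 is the one saturated ring carbon, and it has four single bonds: to C1, to C2, to a methyl group and to the carbonyl carbon C9. C2-C5 and C3-C1 are the two ring double bonds, and C5-C3 is the single bond between them. C1, C2, C3 and C5 each carry one hydrogen.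

And what does C9 carry? It has its carbonyl oxygen and a furan ring, joined through the furan carbon next to the furan oxygen. Neither the carbonyl group nor the furan ring has a bond on the list of changes.

Where does the acyl group end up? On C2, a direct ring neighbour of C8. C9-C8 breaks and C9-C2 forms. Does the ring open? No: the ring bond between C8 and C2 stays a single bond throughout. The double bonds do shift: C2-C5 drops to a single bond, and so does C3-C1, while C8-C1 rises to a double bond, and so does C5-C3.

What is new in the product? C2 is now the saturated ring carbon, bearing its hydrogen and the acyl group, and it is the drawn stereocentre. C8 keeps its methyl group and now carries a ring double bond.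

Both barriers are electronic energies in the gas phase, counted from the reactant at its lowest located minimum, on geometries from B3LYP-D3(BJ)/def2-SVP. 24.2 kcal/mol at B3LYP-D3(BJ)/def2-SVP, 26.7 kcal/mol at ωB97M-V/def2-TZVP: this step's barrier moves by +2.5 kcal/mol between the two. The 136 steps of its class computed alike show +2.2 kcal/mol in the median for that change, eight of ten between 0.0 kcal/mol and +3.3 kcal/mol: this step lies inside that span. Add the class's median to a barrier at B3LYP-D3(BJ)/def2-SVP: in eight of ten or more of these steps the sum lay within 2.2 kcal/mol of the barrier at ωB97M-V/def2-TZVP; on a next step of the class allow for as much. For this step the sum is 26.4 kcal/mol and the barrier at ωB97M-V/def2-TZVP 26.7 kcal/mol: 0.3 kcal/mol apart, within the allowance; without the median added the miss is 2.5 kcal/mol; this step is itself among the 136 steps counted.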